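Take the reaction as drawn, `COC(=O)Cc1ccc[n:6]c1.C[C:2](=[O:8])[O:1][OH:5]>>COC(=O)Cc1ccc[n+:6]([O-:5])c1.C[C:2]([OH:8])=[O:1]`, and the bonds that have to be made and broken: N6-O5 and H5-O8 are made, O5-H5 and O5-O1 are broken. As drawn, from left to right, this step is an oxidation of a pyridine at nitrogen to its N-oxide by a peracid.

The pyridine is the methyl ester of a pyridylacetic acid. Its ring has six atoms, with N6 as the one nitrogen, and a single ring carbon bearing a hydrogen separates N6 from the ring carbon that carries the side chain. That side chain is a methylene group joined to the ester carbonyl carbon, whose single-bonded oxygen bears a methyl group. N6 is bonded to two ring carbons, each with a hydrogen of its own, and carries neither a hydrogen nor a formal charge. The peracid is peracetic acid: C2 bears a methyl group, a double bond to O8 and a single bond to O1, and the chain runs on from O1 to O5 and from O5 to H5. O5 passes from O1 to N6, and H5 passes from O5 to O8. In the N-oxide, N6 is bonded to its two ring carbons and to O5, with a formal positive charge on N6 and a formal negative charge on O5. The second product is acetic acid. In it, O1-C2 rises to a double bond and C2-O8 drops to a single bond, and O8 bears the former H5. The carbonyl oxygen of the acetic acid is O1, a different atom from the carbonyl oxygen of the peracid.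

A solvent model enters by single points alone, on the geometries optimised in the gas phase; all barriers rest on electronic energies from B3LYP-D3(BJ)/def2-SVP; barriers are heights above the separated molecules. This step's barrier is 10.7 kcal/mol in the gas phase and 8.6 kcal/mol in a conductor-like polarizable continuum model of acetonitrile: a change of -2.1 kcal/mol. In the class as counted, 56 steps, a median shift of -4.6 kcal/mol is found, and a span of -5.3 kcal/mol to -3.6 kcal/mol for eight of ten; this step, itself counted, lies above that span. Should a further step of the class come up, its barrier in the gas phase less 4.6 kcal/mol stands for the one in the conductor-like model of acetonitrile, in most cases within 1.0 kcal/mol (so far does the span reach from its median); the margin is as wide as the shift scatters in the class and says nothing of a model's accuracy. Carried out on this step, the rule gives 10.7 kcal/mol less 4.6 kcal/mol, that is 6.1 kcal/mol; computed in the conductor-like model of acetonitrile, the barrier is 8.6 kcal/mol, a distance of 2.5 kcal/mol, outside the margin; had nothing been taken off, only 2.1 kcal/mol would lie between the two: this step is served better without the rule.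

How often such an estimate holds was counted on some computed cases of the class; for further cases it may hold less often.

B3LYP-D3(BJ)/def2-SVP puts this step's gas-phase barrier too low: on the same geometries ωB97M-V/def2-TZVP gives 23.3 kcal/mol.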